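`[CH2:2]=[O+:8][O-:9].CN(C)C(=O)[CH:3]=[CH2:7]`

What stays the same in both reactions? The dipole `[CH2:2]=[O+:8][O-:9]`, with its atoms C2, O8 and O9. It meets an alkene with the double bond C7-C3, and C7 is a bare methylene end each time. I write out the dimethylcarbamoyl member: `[CH2:2]=[O+:8][O-:9].CN(C)C(=O)[CH:3]=[CH2:7]>>CN(C)C(=O)[C@H:3]1[O:9][O:8][CH2:2][CH2:7]1`. Now the cyclopropyl member: `[CH2:2]=[O+:8][O-:9].C1CC1[CH:3]=[CH2:7]>>C1CC1[C@H:3]1[O:9][O:8][CH2:2][CH2:7]1`. Two bonds form, C2-C7 and O9-C3. The product `CN(C)C(=O)[C@@H]1CCOO1` is a five-membered ring.

What changes is one group. It sits on C3, an atom that gains a bond. In one member it is dimethylcarbamoyl, in the other cyclopropyl. C7 is the neighbour and carries neither group.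

So I have questions. What does the swap do to the barrier? How far has O9-C3, on the carbon with the group, come? How far has C2-C7, one atom further off, come? Where does the charge sit?

Energies now. Unless something else is named, an energy here is an electronic energy at ωB97M-V/def2-TZVP on geometries from B3LYP-D3(BJ)/def2-SVP in the gas phase, and a barrier is counted from the separated molecules. I set the two members side by side: going from the cyclopropyl member to the dimethylcarbamoyl member lowers the barrier in electronic energy above the separated molecules at ωB97M-V/def2-TZVP//B3LYP-D3(BJ)/def2-SVP in the gas phase by 4.6 kcal/mol, from -2.8 kcal/mol to -7.4 kcal/mol.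

On to the transition states. The bond orders are of Wiberg's kind, in the IAO basis and the charges are IAO charges, at B3LYP-D3(BJ)/def2-SVP. The transition state is early in both members.

I begin with O9-C3, the bond on the carbon that carries the group. The two members are about the same in the share of its change in bond order that O9-C3 has made and the charge on C2, all at the transition state.

Now C2-C7, at the methylene end. C2-C7 stands at 24% of its change in bond order at the transition state of the cyclopropyl member, and C2-C7 stands at 19% of its change in bond order at the transition state of the dimethylcarbamoyl member.

Where does the step end? The reaction energy in electronic energy between the separate, relaxed molecules of the two sides at ωB97M-V/def2-TZVP//B3LYP-D3(BJ)/def2-SVP in the gas phase for the cyclopropyl member, -72.0 kcal/mol, and that for the dimethylcarbamoyl member, -72.0 kcal/mol, are about the same.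

I turn to the charges, starting where the group sits. The charge on C3 at the transition state of the cyclopropyl member, -0.05 e, is more positive than that at the transition state of the dimethylcarbamoyl member, -0.13 e. Then O9, the oxygen that bonds to C3. The charge on O9 at the transition state of the cyclopropyl member, -0.44 e, is more negative than that at the transition state of the dimethylcarbamoyl member, -0.41 e. C7 remains. The charge on C7 at the transition state of the cyclopropyl member, -0.32 e, is more negative than that at the transition state of the dimethylcarbamoyl member, -0.28 e.

Does the charge on C7 go along with the barrier here?

In this pair the lower barrier in electronic energy above the separated molecules at ωB97M-V/def2-TZVP//B3LYP-D3(BJ)/def2-SVP in the gas phase goes with the less negative charge on C7 at the transition state.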